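Bonds to make and break, as drawn in `COC(=O)[N-:8][N+:6](C)=[CH2:9].CC[C:2]#[CH:7]>>CC[C:2]1=[CH:7][N:8](C(=O)OC)[N:6](C)[CH2:9]1`: C9-C2 and N8-C7 form, no bond breaks outright, C9-N6 drops to a single bond, and C2-C7 goes from triple to double. The step drawn here, read from left to right, is a 1,3-dipolar cycloaddition of an azomethine imine to an alkyne. The azomethine imine is a chain of three atoms, C9, N6 and N8, with a formal plus charge on N6 and a formal minus charge on N8. C9 is a methylene end, double-bonded to N6. N6 also bears a methyl group. N8 bears a methoxycarbonyl group, with its carbonyl carbon attached straight to the nitrogen. The alkyne is a terminal one: C7 carries a hydrogen and C2 carries an ethyl group. The drawing joins the methylene end to the ethyl-bearing carbon and the minus-charged nitrogen to the hydrogen-bearing carbon. The product is a neutral five-membered ring with two adjacent nitrogens and one carbon-carbon double bond, and both formal charges are gone. Counted from the separated molecules: electronic energies, gas phase, geometries from B3LYP-D3(BJ)/def2-SVP throughout. At B3LYP-D3(BJ)/def2-SVP this step's barrier is 3.2 kcal/mol, at ωB97M-V/def2-TZVP 8.3 kcal/mol: a move by +5.1 kcal/mol. Computed alike, 392 steps of its class show a median move of +5.2 kcal/mol; between +4.0 kcal/mol and +6.7 kcal/mol fall eight of ten moves: this step lies inside that span. For a next step of this class computed alike, add the class's median to its barrier at B3LYP-D3(BJ)/def2-SVP and allow 1.5 kcal/mol either way for the barrier at ωB97M-V/def2-TZVP: it held in eight of ten or more of these steps. If nothing is added, this step's barrier at B3LYP-D3(BJ)/def2-SVP is 5.1 kcal/mol off the one at ωB97M-V/def2-TZVP; with the median added the sum reads 8.4 kcal/mol and misses by 0.1 kcal/mol: within the allowance. This step is itself among the 392 steps counted.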